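`C[C:7](=[C:4]=O)/[CH:5]=[CH:2]\O`

A: Begin with the ring of atoms in which the bonds change. It has four members: C2, C5, C7 and C4. In the reactant `C[C:7](=[C:4]=O)/[CH:5]=[CH:2]\O` they stand as an open chain. C4 is the central carbon of the ketene unit and carries the oxygen. C7 carries the methyl group and is joined to both C4 and C5. C2 is the chain end that bears the hydroxyl group.

B: And the product?

A: The product is `C[C:7]1=[CH:5][C@@H:2](O)[C:4]1=O`, a cyclobutenone with the hydroxyl group on C2 and the carbonyl group at C4. The ring is closed by one new bond: C2-C4 forms.

B: The rest of the chain has to be redrawn as well. Go through it bond by bond.

A: C7-C4 drops to a single bond. C7-C5 rises to a double bond. C2-C5 drops to a single bond. Four bonds change, and all of them lie in the four-membered ring.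

B: Then the open questions. How high is the climb? Where on the path does the transition state lie? Does the path run in one stage or in several? And how far has C2-C4 come at each place we look at?

A: Two conventions are needed for that. For the bonds, bond orders are Wiberg bond orders in the IAO basis. For the energies, barriers are counted from the minimum at the reactant end of the path; unless something else is named they are given in electronic energy, in the gas phase, at B3LYP-D3(BJ)/def2-SVP.

B: Good. Take a place on the way up and look at the two ends of the chain, C2 and C4.

A: The calculation gives that at 23% of the stretch of the path in which the bonds change the electronic energy at B3LYP-D3(BJ)/def2-SVP in the gas phase is 33.5 kcal/mol above the minimum at the reactant end of the path, with C2-C4 at 2.29 Å (bond order 0.20).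

B: Next the top. Where does it come?

A: According to the calculation, the transition state comes at 44% of the stretch of the path in which the bonds change. By the same measure, judged by how far the bond changes have come, the transition state is central.

B: And its height?

A: The calculation gives a 39.1 kcal/mol barrier in electronic energy above the minimum at the reactant end of the path at B3LYP-D3(BJ)/def2-SVP in the gas phase.

B: Is there a second level on the same geometry to set beside it?

A: Yes, there the calculation gives a 39.2 kcal/mol barrier in electronic energy above the minimum at the reactant end of the path at ωB97M-V/def2-TZVP//B3LYP-D3(BJ)/def2-SVP in the gas phase.

B: What about the new bond itself, the one that closes the ring?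

A: For this bond the calculation finds that C2-C4 is half changed at 50% of the stretch of the path in which the bonds change.

B: Is there any intermediate on the way, or a second stage?

A: On that point, the path runs in one stage.

B: Then go to the product end of the stretch. The thing to look at is again the distance between C2 and C4, now as a side of the ring, and the energy that goes with it.

A: The calculation gives that at 97% of the stretch of the path in which the bonds change the electronic energy at B3LYP-D3(BJ)/def2-SVP in the gas phase is 16.5 kcal/mol above the minimum at the reactant end of the path, with C2-C4 at 1.69 Å (bond order 0.83).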